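Bonds first, for my own later use: in `Cc1cc(CC(C)C)c[n:8][c:1]1[N:9]=[N+:2]=[N-:6]>>Cc1cc(CC(C)C)c[n:8]2[c:1]1[n:9][n:2][n:6]2` the one bond that has to be made is N8-N6, from the ring nitrogen N8 to the terminal azide nitrogen N6. Nothing has to break as drawn. C1 carries the azide chain through N9, and C1 is bonded to N8, so joining N6 to N8 closes a ring through N8, C1, N9, N2 and N6. C1-N9 gains double-bond character. N2-N6 is drawn as a double bond in the azide and as a bond of the new ring in the product. The formal charges on N2 and N6 are gone on the right-hand side. The product is a six-membered ring fused to a five-membered ring, the two sharing one bond. The methyl and isobutyl groups stay as they are.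

How high is the saddle point on the way there? How far does that number move with the kind of energy quoted? From which minimum is it counted? And where does the step end up?

The step drawn here, read from left to right, is an azide-tetrazole ring closure.

Unless something else is named, barriers are counted from the reactant at its lowest located minimum and given in electronic energy, in the gas phase, at ωB97M-V/def2-TZVP//B3LYP-D3(BJ)/def2-SVP.

Start with the bare number: the step has a 19.3 kcal/mol barrier above the reactant at its lowest located minimum, in electronic energy at ωB97M-V/def2-TZVP//B3LYP-D3(BJ)/def2-SVP in the gas phase.

Now go through the kinds of energy one at a time. Zero-point energy is the vibrational energy that a molecule retains even at absolute zero. Including it, the step has an 18.7 kcal/mol barrier above the reactant at its lowest located minimum, in electronic energy with zero-point energy at ωB97M-V/def2-TZVP//B3LYP-D3(BJ)/def2-SVP in the gas phase. Next in line comes an 18.2 kcal/mol barrier above the reactant at its lowest located minimum, in enthalpy at ωB97M-V/def2-TZVP//B3LYP-D3(BJ)/def2-SVP in the gas phase. Moving on to free energy, the calculation has a 19.6 kcal/mol barrier above the reactant at its lowest located minimum, in free energy (harmonic, 1 atm) at ωB97M-V/def2-TZVP//B3LYP-D3(BJ)/def2-SVP in the gas phase. Then the low modes get their own treatment, and the value becomes a 19.4 kcal/mol barrier above the reactant at its lowest located minimum, in free energy (low modes after Grimme, 1 atm) at ωB97M-V/def2-TZVP//B3LYP-D3(BJ)/def2-SVP in the gas phase.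

The standard state is the remaining switch. For the harmonic treatment, the step then has a 19.6 kcal/mol barrier above the reactant at its lowest located minimum, in free energy (harmonic, 1 M) at ωB97M-V/def2-TZVP//B3LYP-D3(BJ)/def2-SVP in the gas phase. For the Grimme treatment, the same switch gives a 19.4 kcal/mol barrier above the reactant at its lowest located minimum, in free energy (low modes after Grimme, 1 M) at ωB97M-V/def2-TZVP//B3LYP-D3(BJ)/def2-SVP in the gas phase.

What about the zero of the count? There is one reacting molecule here, so there are no separated partners to count from. The minimum at the reactant end of the path is a starting point of its own, and from there the step has a 19.3 kcal/mol barrier above the minimum at the reactant end of the path, in electronic energy at ωB97M-V/def2-TZVP//B3LYP-D3(BJ)/def2-SVP in the gas phase.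

Last, the far end of the path.

The step has a reaction energy that comes to -6.5 kcal/mol between the minima at the two ends of the path, in electronic energy at ωB97M-V/def2-TZVP//B3LYP-D3(BJ)/def2-SVP in the gas phase.

The path shows a reaction energy that comes to -0.4 kcal/mol between the minima at the two ends of the path, in electronic energy at B3LYP-D3(BJ)/def2-SVP in the gas phase.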